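How far have the two new ring bonds come at the transition state of this step, and how high is the barrier to reach it?

The step as drawn is `C/[C:5](C(=O)C(F)(F)F)=[S+:6]\[O-:2].c1coc(C[C:7]#[CH:9])n1>>C[C@@:5]1(C(=O)C(F)(F)F)[S:6][O:2][CH:9]=[C:7]1Cc1ncco1`. As drawn, from left to right, this step is a 1,3-dipolar cycloaddition of a sulfine (a thiocarbonyl oxide) to an alkyne. This sulfine has two forms, and this step starts from the one with the larger group on carbon across from the oxygen; its barrier and reaction energy count from that form alone. Here partner A is `C/[C:5](=[S+:6]\[O-:2])C(=O)C(F)(F)F`, which bears O2, C5 and S6, and partner B is `[CH:9]#[C:7]Cc1ncco1`, which bears C7 and C9.

Start from the structures. C5 carries a methyl group and a carbonyl group that bears the trifluoromethyl group, and it is double-bonded to S6. S6 has a positive formal charge and is joined to O2, which has a negative formal charge. In partner B, C7 and C9 are the two ends of the triple bond: C9 carries a hydrogen, and C7 carries a methylene group linked to a five-membered ring that holds one oxygen and one nitrogen. Two bonds form, C5-C7 and O2-C9, and a ring of five atoms closes: C5, S6, O2, C9 and C7. C7-C9 drops to a double bond, and C5-S6 drops to a single bond. Three questions are open. Which of the two new bonds has come further at the transition state? Which partner gives electrons? What does it cost to bend each partner into shape?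

Take the geometry next. The saddle point has 2.31 Å for C5-C7 and 2.00 Å for O2-C9 at the transition state. The path ends with C5-C7 measuring 1.53 Å at the product end of the path and O2-C9 measuring 1.35 Å. By bond order is meant the Wiberg bond order in the IAO basis, by charge the IAO charge, at B3LYP-D3(BJ)/def2-SVP. In the calculation, C5-C7 has made 31% of its change in bond order at the transition state, and O2-C9 has made 35% of its change in bond order. On the first question, O2-C9 and C5-C7 are about equally far along at the transition state, with a synchronicity of 0.95 at the transition state. Among the bonds already present, the structure holds C5-S6 with a bond order of 1.27 at the transition state, C7-C9 with a bond order of 2.43 and S6-O2 with a bond order of 1.14. This is an early transition state: the two forming bonds have made 33% of their change in bond order on average at the transition state. Along the reaction coordinate, the path runs in one stage.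

Now the energies. The setting, unless another is named: electronic energy, ωB97M-V/def2-TZVP//B3LYP-D3(BJ)/def2-SVP, the gas phase, with a barrier measured from the separated molecules. For the direction of electron flow, the frontier orbitals come in: the gap from the HOMO of partner B to the LUMO of partner A at B3LYP-D3(BJ)/def2-SVP, 3.1 eV, is smaller than the gap from the HOMO of partner A to the LUMO of partner B at B3LYP-D3(BJ)/def2-SVP, 7.4 eV. As for the charge itself, partner B has given up 0.10 e of charge at the transition state, and partner A has taken up 0.10 e of charge at the transition state.

For the price of bending the two partners, the electronic distortion energy of partner A at B3LYP-D3(BJ)/def2-SVP in the gas phase, 18.6 kcal/mol, is larger than that of partner B, 13.2 kcal/mol. Against this stands an electronic interaction energy of -20.0 kcal/mol between the two distorted partners at the transition state at B3LYP-D3(BJ)/def2-SVP in the gas phase.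

How high is the barrier? The calculation gives a barrier of 23.2 kcal/mol above the separated molecules, in electronic energy at ωB97M-V/def2-TZVP//B3LYP-D3(BJ)/def2-SVP in the gas phase.

Where does the step end? The ring product lies at a reaction energy that comes to -53.5 kcal/mol between the separate, relaxed molecules of the two sides, in electronic energy at ωB97M-V/def2-TZVP//B3LYP-D3(BJ)/def2-SVP in the gas phase.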